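What barrier does this step have at each level of theory, and how far apart do those numbers lie?

Let us start with the drawing. In `[CH2:6]=[S+:8][O-:1]` the methylene end C6 is double-bonded to S8, which carries the positive formal charge and is joined to O1, which carries the negative one. In `C1C[CH:7]=[CH:3]C1` the double bond C7-C3 sits in a ring of five carbons, and each of C7 and C3 bears one hydrogen and has a ring methylene group next to it. Two bonds form, C6-C7 and O1-C3. C6-S8 drops to a single bond, and so does C7-C3. The product `C1C[C@H:7]2[CH2:6][S:8][O:1][C@H:3]2C1` has a new five-membered ring, built from C6, C7, C3, O1 and S8. At the saddle point the reacting atoms form a ring of five atoms, and its shape is exo.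

The saddle point and the minima on both sides were optimised at B3LYP-D3(BJ)/def2-SVP, and each other level is a single point on those geometries. How high is the barrier at the level of the optimisation? What do the two other levels give? How far does each lie from the first?

One convention comes ahead of the energies: barriers are counted from the separated molecules; unless something else is named they are given in electronic energy, in the gas phase, at B3LYP-D3(BJ)/def2-SVP. The calculation finds a barrier in electronic energy above the separated molecules at B3LYP-D3(BJ)/def2-SVP in the gas phase that comes to 7.4 kcal/mol. Next in the order of the names comes a barrier in electronic energy above the separated molecules at B3LYP/def2-SVP//B3LYP-D3(BJ)/def2-SVP in the gas phase that comes to 15.1 kcal/mol. On those geometries, with a new functional name and a new basis set name, comes a barrier in electronic energy above the separated molecules at ωB97X-D/def2-TZVP//B3LYP-D3(BJ)/def2-SVP in the gas phase that comes to 19.7 kcal/mol.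

Now the two sides of the reaction, in the same order. Computed for the level of the optimisation is a reaction energy in electronic energy between the separate, relaxed molecules of the two sides at B3LYP-D3(BJ)/def2-SVP in the gas phase that comes to -48.3 kcal/mol. Beside it stands a reaction energy in electronic energy between the separate, relaxed molecules of the two sides at B3LYP/def2-SVP//B3LYP-D3(BJ)/def2-SVP in the gas phase that comes to -41.6 kcal/mol. The third level gives a reaction energy in electronic energy between the separate, relaxed molecules of the two sides at ωB97X-D/def2-TZVP//B3LYP-D3(BJ)/def2-SVP in the gas phase that comes to -36.7 kcal/mol.

Back to the barrier, and to the distance between the levels. Take the single points in turn. Set against B3LYP-D3(BJ)/def2-SVP, B3LYP/def2-SVP//B3LYP-D3(BJ)/def2-SVP raises the barrier, counted from the separated molecules, by 7.7 kcal/mol, both in electronic energy in the gas phase. For the remaining level, set against B3LYP-D3(BJ)/def2-SVP, ωB97X-D/def2-TZVP//B3LYP-D3(BJ)/def2-SVP raises the barrier, counted from the separated molecules, by 12.3 kcal/mol, both in electronic energy in the gas phase.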